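How high is the barrier when one aromatic ring swings past its neighbour in these two molecules? The first drawing is compound P, `O=C(O)c1ccc2nc(N3CC[C@@H](O[CH2:4][c:1]4c(C5CC5)o[n:3][c:2]4-[c:8]4[c:6]([Cl:5])ccc[c:7]4Cl)C3)sc2c1`, and the second is compound Q, `CC(C)c1n[n:9][n:17](-[c:11]2[c:14]([Cl:10])ccc[c:15]2[Cl:12])[c:13]1[CH2:16]Oc1ccc(/C=C/c2cccc(C(=O)O)c2)c(Cl)c1`. In each the step is the passage of two joined aromatic rings through a common plane. My notes start from the atoms around that bond. A neural network potential named OrbMol v2 supplied both geometries and energies. In both drawings a five-membered aromatic ring is joined to a benzene ring, and that is the shared motif. The join differs: it runs through carbon C2 in compound P and through nitrogen N17 in compound Q. In compound P the five-membered ring holds an oxygen and a nitrogen side by side and carries a cyclopropyl group. In compound Q it holds three nitrogens in a row and carries an isopropyl group. Further out, compound P continues through an ether oxygen to a pyrrolidine ring, whose nitrogen joins a benzothiazole bearing a carboxylic acid. Compound Q continues through an ether oxygen to a chlorobenzene ring, then along an alkene to a benzoic acid.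

Compound P first. Next to the axis of compound P, C7 bears a chlorine, C6 bears a chlorine, C1 bears a methylene carbon and N3 is bare. H4 sits on the carbon attached to C1, and the ether oxygen shares that carbon. At the transition state C1 of compound P faces C6 and N3 faces C7, and at the transition state, where C1 of compound P meets C6, H4···Cl5 is down to 2.43 Å. The twist about C2-C8 of compound P reads 1° in the transition structure, against about 75° in the first minimum and about 75° in the second minimum.

Now compound Q, where H16 sits on the carbon attached to C13. Of the four atoms beside the axis of compound Q, C13 bears a methylene carbon, N9 is bare, C14 bears a chlorine and C15 bears a chlorine. At the saddle point C13 of compound Q faces C15 and N9 faces C14. Where C13 of compound Q passes C15, H16···Cl12 closes to 2.39 Å at the saddle, and where N9 of compound Q passes C14, N9···Cl10 closes to 2.71 Å at the saddle point. The twist about N17-C11 of compound Q is about 75° in the first minimum, 6° in the transition structure and about 80° in the second minimum, and at the saddle point the dihedral angle C13-N17-C11-C14 of compound Q comes to 176°. In the first minimum the angle C13-N17-C11 of compound Q is 128°, at the saddle point 139°, in the second minimum 128°. At the saddle point N17-C11 of compound Q comes to 1.44 Å; it is 1.41 Å in the first minimum and 1.42 Å in the second minimum.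

On to the energies. Barriers count from the starting minimum, as gas-phase electronic energy. The profiles give a saddle point 22.1 kcal/mol above the start for compound P and a 31.5 kcal/mol barrier for compound Q. One starting conformer of each molecule was followed. The end of compound P lies at 0.0 kcal/mol against the start, which counts as level, and end minus start of compound Q comes to 0.3 kcal/mol, and the two count as level. A single saddle point was computed per molecule, and more may exist. The origin of these energies belongs in my notes too. The potential was fitted to ωB97M-V/def2-TZVPD. Now the two barriers go side by side. Compound P passes over a barrier 9.4 kcal/mol lower than that of compound Q. A last glance at the far ends of the two drawings belongs here. These molecules differ in more than the groups beside the axis.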